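The question is how high the barrier stands and how long the forming bond is at the saddle point for the step `O(Cc1ccccc1)[c:6]1[cH:7][cH:1]c(cc1)CO[C@@H]1Cn2nc(cc2N(C1)C)[N+]([O-])=O.[CH3:5]>>n1n2c(cc1[N+]([O-])=O)N(C[C@@H](C2)OCC1=CC=[C:6](OCc2ccccc2)[C@@H:7]([CH3:5])[CH:1]1)C`.

The forecaster could see the structures, the bonds that change, the level and the medium; it could see no number of the calculation. The change drawn is an addition of a small carbon radical to a ring carbon of a six-membered aromatic ring. As drawn, C5 is the carbon of the methyl radical. C7 carries a hydrogen and is bonded to C1 and C6, and C6 carries the oxygen of the benzyloxy group. C7-C5 is the new bond, while C1-C7 and C7-C6 each drop to a single bond in the product.

The forecaster reasoned that the methyl radical was nearly neutral in polarity, so polar effects should be small. It thought that the benzyloxy oxygen could offer modest stabilisation in the adduct. The forecaster expected donation from that oxygen to make the ring slightly less attractive to the radical. The neighbouring position of that group should also cost a little. These effects should largely cancel. The side chain should hardly matter, and the distant nitro-bearing bicyclic unit should have no direct electronic role. The forecaster concluded that the barrier should be close to that of methyl radical addition to plain benzene. It reasoned that the addition should be clearly but not strongly exothermic, which should place the transition state early. The forming bond should therefore remain long, well beyond a normal single bond.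

The measure is gas-phase electronic energy, from the separate molecules. The origin of the energies and structures is OrbMol v2, which is a neural network potential.

For attack at C7 the calculation gives a barrier of 8.3 kcal/mol. The blind guess of 8.0 kcal/mol for the barrier turned out 0.3 kcal/mol too low. The step as a whole comes out with a reaction energy of -16.5 kcal/mol between the separated, relaxed molecules of both sides. One initial conformer stands behind the barrier.

Next comes the geometry around C7. The reactant ring has a C1-C7 distance of 1.39 Å at the path's reactant end and C7-C6 measuring 1.39 Å in the path's first minimum. The optimised product has C1-C7 measuring 1.50 Å at the product end of the path, C7-C6 measuring 1.50 Å at the path's end and C7-C5 measuring 1.55 Å at the path's end. Between these two pictures stands the saddle point, with C1-C7 measuring 1.42 Å at the transition state and C7-C6 measuring 1.42 Å at the transition state. The new bond in that same picture shows C7-C5 of length 2.17 Å in the transition structure. The guess of 2.27 Å for C7-C5 ended up 0.10 Å too long. The potential was built to copy ωB97M-V/def2-TZVPD. To match DFT on similar steps, the energy of the separated reactants was raised by four tenths of a kcal/mol.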